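On the left of `C[C-:3]=[N+:1]=[C:7](N)[CH:6](C)[CH2:2]C>>C/[C:3](=[N:1]/[C:7](N)=[CH:6]\C)[CH2:2]C`, C3 carries a methyl group and a formal negative charge, N1 carries a formal positive charge, and C7 carries an amino group. A carbon-carbon bond forms, a carbon-carbon bond breaks, a carbon-carbon single bond becomes a double bond and a carbon-nitrogen double bond becomes a single bond: this pattern the step shares with the other members of its class, steps that start from one molecule, all from a public data set, all recomputed alike. The class takes in which changing bonds share an atom and leaves out all else in a structure; in size the members go up to 9 non-hydrogen atoms.

The starting molecule is an open chain in which N1 stands between two double bonds, one to C3 and one to C7. C7 is also bonded to C6, a carbon with one hydrogen and a methyl group. C6 in turn holds C2, the methylene carbon of an ethyl group. That ethyl group is the part that changes place: C2-C6 breaks and C2-C3 forms, which carries the group across N1 and C7 to the carbon at the far end of the chain. C7-C6 rises to a double bond, and C7-N1 drops to a single bond. The product carries neither formal charge; C3 now bears an ethyl group as well as its methyl group, and C6 keeps its hydrogen and methyl group on the new double bond.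

On geometries from B3LYP-D3(BJ)/def2-SVP throughout: electronic energies in the gas phase, with barriers from the minimum at the reactant end of the path. This step's barrier is 58.7 kcal/mol at B3LYP/def2-SVP and 56.6 kcal/mol at B3LYP-D3(BJ)/def2-SVP: it moves by -2.1 kcal/mol. The 38 steps of its class computed alike show -1.3 kcal/mol in the median for that change, eight of ten between -2.1 kcal/mol and -0.4 kcal/mol: this step lies at the lower edge of that span. What to allow for on a next step of this class computed alike: 0.9 kcal/mol around the barrier at B3LYP/def2-SVP with the class's median added, as in eight of ten or more of these steps. This step's own two misses: 2.1 kcal/mol with nothing added, 0.8 kcal/mol with the median added (57.4 kcal/mol against 56.6 kcal/mol); the second is within the allowance. This step belongs to the 38 steps counted.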